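`CC(C)(C)OC[C:8]#[CH:9].C1CO[BH:1]O1`

C9-B1 and C8-H1 have to be made and B1-H1 has to be broken in `CC(C)(C)OC[C:8]#[CH:9].C1CO[BH:1]O1>>CC(C)(C)OC/[CH:8]=[CH:9]/[B:1]1OCCO1`. Three bonds are therefore at stake, and four atoms carry them: B1, H1, C8 and C9.

Reading the left side, `[CH:9]#[C:8]COC(C)(C)C` ends in a carbon-carbon triple bond between C8 and C9. C9 bears a hydrogen of its own, and C8 is joined to a methylene group that leads through an oxygen to a tert-butyl group. The partner `[BH:1]1OCCO1` is a five-membered ring of boron, two oxygens and two carbons. Its boron, B1, bears H1. On the right stands `CC(C)(C)OC/[CH:8]=[CH:9]/[B:1]1OCCO1`, where the former H1 is bonded to C8 and B1 to C9, and C9-C8 is drawn as a double bond. The boron ring and the tert-butyl end stand alike on both sides of the arrow.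

As drawn, from left to right, this step is a hydroboration of an alkyne by a free monomeric borane, boron and hydrogen adding to one side over four centres.

What stays open is where the transition state lies on the path, how high it stands, and how far the three bonds have moved when the path reaches it. Two conventions hold from here on. Unless something else is named, barriers are counted from the complex of the two partners and given in electronic energy, in the gas phase, at B3LYP-D3(BJ)/def2-SVP. By bond order is meant the Wiberg bond order in the IAO basis.

The atoms to look at on the climb are B1, C9, C8 and H1. How far is B1 from C9, and how far is H1 from C8, at a point on the way up? At 26% of the stretch of the path in which the bonds change, the electronic energy at B3LYP-D3(BJ)/def2-SVP in the gas phase is 33.9 kcal/mol above the complex of the two partners, with C9-B1 at 1.97 Å (bond order 0.33), C8-H1 at 2.00 Å (0.03), B1-H1 at 1.22 Å (0.84).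

The same four atoms meet at the saddle point. Where on the path does that saddle point lie? 39% of the stretch of the path in which the bonds change lies before the transition state.

How high does it stand? The calculation puts the climb at a barrier of 39.1 kcal/mol at B3LYP-D3(BJ)/def2-SVP in the gas phase, in electronic energy, above the complex of the two partners. Beside it stands a barrier of 38.8 kcal/mol at ωB97M-V/def2-TZVP//B3LYP-D3(BJ)/def2-SVP in the gas phase, in electronic energy, above the complex of the two partners.

How far have C9-B1, C8-H1 and B1-H1 moved at that saddle point, taken by their bond orders? The three forming and breaking bonds have made 33% of their change in bond order at the transition state, on average: by that measure (under 40% early, over 60% late) it is early; where it lies on the way, in per cent of the stretch, is another measure. The path runs in one stage.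

Beyond the saddle point, attention goes to H1, which has to end on C8, and to B1, which has to end on C9. What do C9-B1, C8-H1 and B1-H1 look like on the far side of the climb? At 97% of the stretch of the path in which the bonds change, the electronic energy at B3LYP-D3(BJ)/def2-SVP in the gas phase is 8.7 kcal/mol below the complex of the two partners, with C9-B1 at 1.53 Å (bond order 0.96), C8-H1 at 1.11 Å (0.87), B1-H1 at 1.98 Å (0.04). The point at 97% of that stretch is not the path's end: its energy stands 35.1 kcal/mol above the minimum at the product end of the path. The whole step comes out with a -43.8 kcal/mol reaction energy at B3LYP-D3(BJ)/def2-SVP in the gas phase, in electronic energy, between the minima at the two ends of the path.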